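`COC[C:4]1([C:5](=O)[N:3]=[N+:2]=[N-:6])CC1`

Three bond changes define this step: C4-N3 forms, C4-C5 breaks and N3-N2 breaks. Along the way C5-N3 rises to a double bond, and N2-N6 ends up as the triple bond of `[N:2]#[N:6]`. A synthetic chemist reads that as one carbon changing partners: C4 leaves C5 and lands on N3, and N2 and N6 depart as a molecule of nitrogen.

Two substrates are on the table, `COC[C:4]1([C:5](=O)[N:3]=[N+:2]=[N-:6])CC1` and `[N-:6]=[N+:2]=[N:3][C:5](=O)[C:4]1(c2ccco2)CC1`. Both are built on a cyclopropane ring, and both carry the carbonyl azide on the ring carbon C4. The one thing changed is the second group on C4: methoxymethyl in one substrate, 2-furyl in the other. The change therefore stands directly on an atom that gains one bond and loses another.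

That leaves some plain questions. Does the group on C4 change the height of the barrier? Does it touch C4-N3 and C4-C5, the two bonds at the carbon that carries it? Does it reach N3-N2, whose N3 stands two bonds from C4 in the substrate?

The barrier is what a chemist wants to see to begin with. Energies are given in electronic energy at ωB97M-V/def2-TZVP//B3LYP-D3(BJ)/def2-SVP in the gas phase, unless something else is named, and a barrier is counted from the reactant at its lowest located minimum. For this pair, going from the methoxymethyl member to the 2-furyl member lowers the barrier in electronic energy above the reactant at its lowest located minimum at ωB97M-V/def2-TZVP//B3LYP-D3(BJ)/def2-SVP in the gas phase by 1.1 kcal/mol, from 32.3 kcal/mol to 31.2 kcal/mol.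

Next come the transition states themselves, taken bond by bond. By bond order is meant the Wiberg bond order in the IAO basis, at B3LYP-D3(BJ)/def2-SVP. The group stands on C4. The bonds to ask about next are C4-N3 and C4-C5. The optimised structures have 2.17 Å for C4-N3 and 1.57 Å for C4-C5 and 1.81 Å for N3-N2 at the transition state of the methoxymethyl member, against 2.18 Å for C4-N3 and 1.58 Å for C4-C5 and 1.77 Å for N3-N2 at the transition state of the 2-furyl member. Set side by side, the two members are about the same in the C4-N3 distance, the C4-C5 distance, the share of its change in bond order that C4-N3 has made, the share of its change in bond order that C4-C5 has made and the share of its change in bond order that N3-N2 has made, all at the transition state.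

N3-N2 remains, the bond to the departing nitrogen. N3-N2 at the transition state of the 2-furyl member, 1.77 Å, is shorter than that bond at the transition state of the methoxymethyl member, 1.81 Å.

How does N3-N2 stand against the two bonds at C4 in each member? At the transition state of the methoxymethyl member, C4-N3 is less advanced than N3-N2, and at the transition state of the methoxymethyl member, C4-C5 is less advanced than N3-N2. Turning to the furan-bearing substrate, at the transition state of the 2-furyl member, N3-N2 is further along than C4-N3, and at the transition state of the 2-furyl member, C4-C5 is less advanced than N3-N2.

Where on the path do these saddle points lie? The transition state is early in both members.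

And where does the step end? At the close of the step, the reaction energy in electronic energy between the separate, relaxed molecules of the two sides at ωB97M-V/def2-TZVP//B3LYP-D3(BJ)/def2-SVP in the gas phase for the methoxymethyl member, -51.2 kcal/mol, and that for the 2-furyl member, -50.8 kcal/mol, are about the same.

A second reading of the two barriers closes the comparison: the barrier in electronic energy above the reactant at its lowest located minimum at B3LYP-D3(BJ)/def2-SVP in the gas phase for the methoxymethyl member, 41.2 kcal/mol, is higher than that for the 2-furyl member, 38.7 kcal/mol.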